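`C=C/[CH:8]=[N+:2](/C)[O-:9].CS(=O)(=O)[C:6](C)=[CH2:1]`

Five reacting atoms, C8, N2, O9, C6 and C1, make up the ring at the saddle point of this step: `C=C/[CH:8]=[N+:2](/C)[O-:9].CS(=O)(=O)[C:6](C)=[CH2:1]>>C=C[C@H:8]1[N:2](C)[O:9][C@@:6](C)(S(C)(=O)=O)[CH2:1]1`. The step drawn here, read from left to right, is a 1,3-dipolar cycloaddition of a nitrone to an alkene.

Start with what the drawing gives. On the left, C8 is doubly bonded to N2, N2 carries a methyl group and the positive charge, and O9 carries the negative charge. C8 also bears a vinyl group. In the alkene, C1 is the methylene end, and C6 carries a methyl group and the methylsulfonyl group. Two bonds form: C8-C1 and O9-C6. C8-N2 drops to a single bond, and C1-C6 drops to a single bond. The product is a five-membered ring of C8, N2, O9, C6 and C1, with the vinyl group on C8 and both substituents on C6. The saddle point is the exo one, with methylsulfonyl as the reference group.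

The saddle point and the minima on both sides were optimised at B3LYP-D3(BJ)/def2-SVP, in gas phase. How much does this step cost, and how much does it release? And what do other levels make of those structures?

Unless something else is named, an energy here is an electronic energy at B3LYP-D3(BJ)/def2-SVP in the gas phase and a barrier is counted from the separated molecules. For the climb to the saddle point, the calculation gives a barrier of 5.5 kcal/mol at B3LYP-D3(BJ)/def2-SVP in the gas phase, in electronic energy, above the separated molecules. The full step, from the left side to the right, comes out with a reaction energy of -30.9 kcal/mol at B3LYP-D3(BJ)/def2-SVP in the gas phase, in electronic energy, between the separate, relaxed molecules of the two sides.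

Take B3LYP/6-31G(d) next, as a single point on those structures. This step now carries a barrier of 17.4 kcal/mol at B3LYP/6-31G(d)//B3LYP-D3(BJ)/def2-SVP in the gas phase, in electronic energy, above the separated molecules. Across the whole step, the same single points yield a reaction energy of -22.8 kcal/mol at B3LYP/6-31G(d)//B3LYP-D3(BJ)/def2-SVP in the gas phase, in electronic energy, between the separate, relaxed molecules of the two sides. How large is the shift in the barrier? From B3LYP-D3(BJ)/def2-SVP to B3LYP/6-31G(d)//B3LYP-D3(BJ)/def2-SVP the barrier, counted from the separated molecules, rises by 11.9 kcal/mol; both barriers are in electronic energy in the gas phase.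

Then comes M06-2X/def2-TZVP, again as a single point on those structures. Here the step has a barrier of 13.3 kcal/mol at M06-2X/def2-TZVP//B3LYP-D3(BJ)/def2-SVP in the gas phase, in electronic energy, above the separated molecules. Its overall balance stands at a reaction energy of -30.8 kcal/mol at M06-2X/def2-TZVP//B3LYP-D3(BJ)/def2-SVP in the gas phase, in electronic energy, between the separate, relaxed molecules of the two sides. And the shift in the barrier against the level of the optimisation? From B3LYP-D3(BJ)/def2-SVP to M06-2X/def2-TZVP//B3LYP-D3(BJ)/def2-SVP the barrier, counted from the separated molecules, rises by 7.8 kcal/mol; both barriers are in electronic energy in the gas phase.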